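Methyl member: `O=C1CC[N+:6](=[CH2:8])[N-:5]1.C[CH:7]=[CH2:3]>>C[C@@H:7]1[CH2:8][N:6]2CCC(=O)[N:5]2[CH2:3]1`. Nitro member: `O=C1CC[N+:6](=[CH2:8])[N-:5]1.O=[N+]([O-])[CH:7]=[CH2:3]>>O=C1CC[N:6]2[CH2:8][C@@H:7]([N+](=O)[O-])[CH2:3][N:5]12`. One class holds both reactions shown: taken from left to right as drawn, either one is a 1,3-dipolar cycloaddition of an azomethine imine to an alkene.

Same in both: one left-hand molecule is the azomethine imine `[CH2:8]=[N+:6]1CCC(=O)[N-:5]1`, a five-membered ring carrying a carbonyl group. Its N6 has a positive formal charge and a double bond to the methylene carbon C8; N5, its ring neighbour and bonded to the carbonyl carbon, has the negative charge. The other left-hand molecule is an alkene, with C7 double-bonded to the methylene end C3. On the right-hand side each member has a single molecule, two five-membered rings fused through both nitrogens. New there are C8-C7 and N5-C3: two bonds form and close a new ring running through N5, N6, C8, C7 and C3. C8-N6 drops to a single bond, C7-C3 drops to a single bond, and the formal charges on N5 and N6 are gone. The changed group: a methyl group in the methyl member, a nitro group in the nitro member. It sits right on C7, an atom whose bonds change, on both sides: on the left on the alkene carbon, on the right on the ring carbon bonded to C8 and C3.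

What is compared throughout is the reaction energy at B3LYP-D3(BJ)/def2-SVP in the gas phase; which member has the lower, that is the more negative, reaction energy is said only for differences above 1.0 kcal/mol; a reaction energy is, for both members, the difference between the separate, relaxed molecules of the two sides, left-hand side subtracted from right-hand side; structures are not part of the comparison: reactants and products are those of B3LYP-D3(BJ)/def2-SVP, and so are the harmonic frequencies; zero-point correction means adding, for each molecule, the energy that its harmonic vibrations keep at absolute zero. The methyl member has a reaction energy of -42.2 kcal/mol in electronic energy, the nitro member one of -44.3 kcal/mol, so that the nitro member lies 2.1 kcal/mol lower. In the zero-point-corrected energy the reaction energy of the methyl member is -36.9 kcal/mol and that of the nitro member -39.1 kcal/mol; the nitro member's reaction energy is the lower of the two, by 2.2 kcal/mol. Run the nitro member's reaction forwards and the methyl member's backwards, on paper: the energy of that exchange is the nitro member's reaction energy less the methyl member's. Between electronic energy and the zero-point-corrected energy the shifts in reaction energy are +5.3 kcal/mol for the methyl member, +5.2 kcal/mol for the nitro member: the difference goes from -2.1 kcal/mol to -2.2 kcal/mol, a change of 0.1 kcal/mol. The count for this class covers 288 pairs built from 303 reactions: 0.2 kcal/mol is the median size of a difference's change, 4.9 kcal/mol that of a reaction energy's shift; in eight pairs out of ten the change is 0.5 kcal/mol or less; ranking is possible in electronic energy for 200 pairs: in the zero-point-corrected energy the ranking comes out the same in 184, opposite in none, too close to call in 16; this pair is one of the pairs counted for the class. For a pair of the class that was not counted, the difference in the zero-point-corrected energy can be put equal to the one in electronic energy, a rule that is off by 0.5 kcal/mol or less eight times out of ten; in 184 of the 200 ranked pairs the lower member stays the same; single reaction energies are shifted at least twice as much, 4.9 kcal/mol against 0.2 kcal/mol in the median; the 0.5 kcal/mol reflects how the differences scatter, not how accurate the harmonic treatment is. Held against that rule, this pair's difference changes by 0.1 kcal/mol, within the rule's 0.5 kcal/mol; in electronic energy as in the zero-point-corrected energy, the lower reaction energy belongs to the nitro member.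

How often such an estimate holds was counted on some computed cases of the class; for further cases it may hold less often.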